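`C[C@@H:3]1[C:8](=[O:5])[CH2:1][CH:9]=[C:7]1c1cc(F)cc(F)c1`

Bonds to break: C3-C8 and C1-C8, with none to make, in `C[C@@H:3]1[C:8](=[O:5])[CH2:1][CH:9]=[C:7]1c1cc(F)cc(F)c1>>C/[CH:3]=[C:7](\c1cc(F)cc(F)c1)[CH:9]=[CH2:1].[C-:8]#[O+:5]`. As drawn, from left to right, this step is a cheletropic loss of carbon monoxide from a cyclic ketone to a diene.

The reactant is a five-membered ring of C3, C8, C1, C9 and C7. C8 is the carbonyl carbon, double-bonded to O5, and C1 is a methylene carbon. C9 carries one hydrogen and is double-bonded to C7. C7 carries the aryl group, a phenyl ring with two fluorines, each meta to the ring carbon attached to C7. C3 carries a methyl group and one hydrogen, and it is the one stereocentre drawn in the ring.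

Both breaking bonds end at C8, so C8 leaves the ring with O5 as a separate molecule, carbon monoxide, `[C-:8]#[O+:5]`. C8-O5 rises to a triple bond, drawn with a formal negative charge on C8 and a formal positive charge on O5. The other product, the diene `[CH2:1]=[CH:9]/[C:7](=[CH:3]/C)c1cc(F)cc(F)c1`, is an open chain running C3, C7, C9, C1. C3-C7 rises to a double bond, C9-C1 rises to a double bond, and C7-C9 drops to a single bond. C1 is now a methylene end, and C3 is a stereocentre no longer. Across C3-C7, the methyl group and the aryl group are drawn on the same side.

One level serves throughout, B3LYP-D3(BJ)/def2-SVP, and the energies are electronic; as its zero a barrier has the reactant at its lowest located minimum; no structure was relaxed in a solvent model: each such model acts on the gas-phase geometries as they are. This step has a barrier of 53.6 kcal/mol in the gas phase and one of 55.9 kcal/mol in a conductor-like polarizable continuum model of acetonitrile, a shift of +2.3 kcal/mol with the change of medium. Among the steps counted for the class, 453 in all, the median of the shifts is +1.9 kcal/mol, and +1.0 kcal/mol to +2.4 kcal/mol is the span of eight in ten; this step is one of the counted; it lies within that span. Turning to a further step of this class, its barrier in the gas phase plus 1.9 kcal/mol stands for the one in the conductor-like model of acetonitrile, the margin being 0.9 kcal/mol, the farthest that the span runs from its median; what the margin covers is the shift's spread among the counted steps, not a model's error. This step's barrier by the rule is 53.6 kcal/mol plus 1.9 kcal/mol, which is 55.5 kcal/mol, beside 55.9 kcal/mol computed in the conductor-like model of acetonitrile, so that 0.4 kcal/mol lies between the two, inside the margin; without the 1.9 kcal/mol of the rule the gap is 2.3 kcal/mol.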